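Start from the drawing: `C=CC[N+:7](=[CH2:6])[O-:5].N#CC[CH:1]=[CH2:2]>>C=CC[N:7]1[CH2:6][C@@H:1](CC#N)[CH2:2][O:5]1`. To fix names, partner A is `C=CC[N+:7](=[CH2:6])[O-:5]`, which bears O5, C6 and N7, and partner B is `[CH2:2]=[CH:1]CC#N`, which bears C1 and C2. In partner A, N7 carries a formal positive charge, O5 a formal negative one, C6 is a bare methylene end, and an allyl group hangs on N7 as a spectator. In partner B, C2 is the terminal methylene and C1 carries a methylene that leads to the cyano group.

What has to happen? C6-C1 forms and O5-C2 forms, so a ring closes. C6-N7 drops to a single bond, and C1-C2 drops to a single bond. The ring of the drawn product has five members, with the cyanomethyl arm on C1. At the saddle point the reacting atoms form a ring of five atoms, and the approach is exo.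

How close are the two ends at the saddle point? The optimised structure has 2.18 Å for C6-C1 and 2.10 Å for O5-C2 at the transition state. For reference, the finished ring shows C6-C1 measuring 1.55 Å at the product end of the path and O5-C2 measuring 1.43 Å.

Which of the two new bonds has come further? A note on definitions: bond orders are Wiberg bond orders in the IAO basis and charges are IAO charges, at B3LYP-D3(BJ)/def2-SVP. By these numbers, the bond order of C6-C1 at the transition state, 0.39, and that of O5-C2, 0.37, are about the same. In terms of progress, C6-C1 and O5-C2 are about equally far along at the transition state, and the two forming bonds have made 39% of their change in bond order on average at the transition state. Where between reactant and product does that put the saddle point? The transition state is early.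

Which partner hands over electrons? According to the fragment charges, partner A has given up 0.04 e of charge at the transition state.

Now the energies, with the convention: energies are given in electronic energy at ωB97X-D/def2-SVP//B3LYP-D3(BJ)/def2-SVP in the gas phase, unless something else is named, and a barrier is counted from the complex of the two partners. What does it cost to bend each partner into shape? In the decomposition, the 14.8 kcal/mol of electronic energy to distort partner A, the 10.2 kcal/mol of electronic energy to distort partner B and the electronic interaction energy of -18.1 kcal/mol between them add up to the barrier of 6.9 kcal/mol in electronic energy above the separated molecules at B3LYP-D3(BJ)/def2-SVP in the gas phase.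

How high is the climb from the complex? The calculation finds a barrier in electronic energy above the complex of the two partners at ωB97X-D/def2-SVP//B3LYP-D3(BJ)/def2-SVP in the gas phase that comes to 19.5 kcal/mol. Where does the step end? The path closes with a reaction energy of -27.7 kcal/mol in electronic energy between the minima at the two ends of the path at ωB97X-D/def2-SVP//B3LYP-D3(BJ)/def2-SVP in the gas phase.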